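`C[S@:8](=[O:2])[CH2:9]/[CH:1]=[CH:5]/C1CC1`

The bond to make is C5-O2 and the bond to break is C9-S8, in this reaction: `C[S@:8](=[O:2])[CH2:9]/[CH:1]=[CH:5]/C1CC1>>C[S:8][O:2][C@@H:5](C1CC1)[CH:1]=[CH2:9]`. As drawn, from left to right, this step is a [2,3]-sigmatropic rearrangement of an allylic sulfoxide or selenoxide (the Mislow-Evans type).

The reactant is an open-chain sulfoxide with a stereocentre at sulfur, and no formal charge is drawn on any atom on either side. S8 carries a methyl group, the oxygen O2 and the methylene carbon C9. C9 is joined to C1, and C1 is double-bonded to C5, with that double bond drawn trans. C1 and C5 each carry one hydrogen, and C5 also bears a cyclopropyl group. That three-membered carbon ring has none of its bonds on the list of changes, and neither has the methyl group on sulfur.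

The three carbons C9, C1 and C5 lie in a row, with sulfur at one end of the row and the cyclopropyl group at the other. O2 starts on S8 and takes up its new bond at C5, at the opposite end of the row from sulfur. Three further bonds change in the same step: C1-C9 rises to a double bond, C5-C1 drops to a single bond, and S8-O2 drops to a single bond. At the saddle point the reacting atoms S8, O2, C5, C1 and C9 form a ring of five atoms.

The product is a sulfenate ester with a new oxygen link from sulfur to carbon and a new terminal double bond. C5 is now a stereocentre bearing hydrogen, O2, the cyclopropyl group and a vinyl group, and the stereocentre at sulfur is gone.

Both barriers count from the reactant at its lowest located minimum, at B3LYP-D3(BJ)/def2-SVP in the gas phase, with geometries and harmonic frequencies of that level; in this class one molecule passes through the saddle point. Added here is the change in zero-point energy, the energy that a molecule's vibrations keep even at absolute zero. 12.5 kcal/mol in electronic energy, 11.6 kcal/mol with zero-point energy: a correction of -0.9 kcal/mol. In the 114 reactions counted for this class the median correction is -0.7 kcal/mol, four in five from -1.0 kcal/mol to -0.5 kcal/mol. A margin of 0.3 kcal/mol around the electronic barrier less 0.7 kcal/mol took in at least four in five of these reactions: keep it for a further reaction. 12.5 kcal/mol less 0.7 kcal/mol leaves 11.8 kcal/mol; computed: 11.6 kcal/mol; the gap, 0.2 kcal/mol, lies inside the margin. With the geometries unchanged, a better level, ωB97M-V/def2-TZVP, gives this step an electronic barrier of 26.0 kcal/mol.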